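The methoxymethyl member: `COC[C:7](=[O:5])/[CH:3]=[C:4](/C)[O:1][SiH:8](C)C>>COC/[C:7]([O:5][SiH:8](C)C)=[CH:3]/[C:4](C)=[O:1]`. The isopropyl member: `CC(C)[C:7](/[CH:3]=[C:4](/C)[O:1][SiH:8](C)C)=[O:5]>>CC(C)/[C:7](=[CH:3]/[C:4](C)=[O:1])[O:5][SiH:8](C)C`. Read from left to right, both reactions drawn here are of one class: each is a 1,5-shift of a silyl group between the two oxygens of a silyl enol ether of a 1,3-dicarbonyl compound.

One change separates the two structures: the group on C7, methoxymethyl in the methoxymethyl member, isopropyl in the isopropyl member. Everything else is shared, so these notes cover both at once. Each reactant is a ketone at one end and a silyl enol ether at the other: O5 is the carbonyl oxygen on C7, C7 is joined to C3, C3 is double-bonded to C4, and C4 carries a methyl group and O1. Si8 sits on O1 and holds one hydrogen and two methyl groups. The O5-Si8 bond forms and the O1-Si8 bond breaks, so the silyl group passes along the five-atom chain from O1 to O5. C4-O1 rises to a double bond, C3-C4 drops to a single bond, C7-C3 rises to a double bond, and O5-C7 drops to a single bond. The changed group sits directly on C7: that atom makes and breaks no bond to silicon, and it is next to O5, the atom that takes up Si8. Each product is again a silyl enol ether with a ketone beside it, the ketone now being C4 with O1 and its methyl group, and the enol ether oxygen being O5 on C7, which keeps the methoxymethyl or isopropyl group.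

Which barrier is the lower is said only for gaps over 1.0 kcal/mol; the numbers compared are barriers at B3LYP-D3(BJ)/def2-SVP in the gas phase; both kinds of energy are computed on one set of geometries, optimised at B3LYP-D3(BJ)/def2-SVP, with the harmonic frequencies from there; either member's barrier starts from the reactant at its lowest located minimum; the free energies are for 298.15 K, each molecule taken as an ideal gas at 1 atm. For the methoxymethyl member the barrier in electronic energy is 7.2 kcal/mol, for the isopropyl member it is 6.2 kcal/mol; with 1.0 kcal/mol between the two, the barriers are too close to call. The methoxymethyl member comes to a barrier of 9.1 kcal/mol in free energy, the isopropyl member to one of 7.9 kcal/mol; between the two lies a gap of 1.2 kcal/mol, the isopropyl member being the lower. Going from electronic energy to free energy, the barrier of the methoxymethyl member moves by +1.9 kcal/mol, that of the isopropyl member by +1.7 kcal/mol; the gap, the isopropyl member's barrier less the methoxymethyl member's, goes from -1.0 kcal/mol to -1.2 kcal/mol: a move of 0.2 kcal/mol. With 42 pairs of 51 reactions of this class counted, by size, the median move is 1.2 kcal/mol for a barrier and 0.4 kcal/mol for a gap, and eight gaps of ten move by 0.6 kcal/mol or less; taken over the 16 pairs whose gap is called in electronic energy: the same order in free energy in 13, the other order in none, too close to call in 3; this pair is one of those counted. Should a further pair of this class come up, the estimate of the gap in free energy is the gap in electronic energy, to within 0.6 kcal/mol in eight cases of ten; a single barrier is another matter: its median move, 1.2 kcal/mol, is at least twice the gap's, 0.4 kcal/mol; what is counted is what the change of the kind of energy does to a pair's gap, not the error of the harmonic treatment. Here the gap moves by 0.2 kcal/mol, which is within the allowance of 0.6 kcal/mol; and an order that cannot be called in electronic energy is called in free energy: the lower barrier is the isopropyl member's.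

How often such an estimate holds was counted on some computed cases of the class; for further cases it may hold less often.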